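`F/[CH:5]=[CH:9]/[CH:8]=[CH2:2].C1CC1[CH:6]=[O:7]`

Fluorine sits on C5 and a cyclopropyl ring on C6 in this step: `F/[CH:5]=[CH:9]/[CH:8]=[CH2:2].C1CC1[CH:6]=[O:7]>>F[C@@H:5]1[CH:9]=[CH:8][CH2:2][O:7][C@@H:6]1C1CC1`. As drawn, from left to right, this step is a hetero-Diels-Alder reaction of a diene with a heterodienophile. Two molecules stand on the left. One is `[CH2:2]=[CH:8]/[CH:9]=[CH:5]/F`, fluorobutadiene, a chain of four carbons with double bonds at C5-C9 and C8-C2, linked through the single bond C9-C8. Its fluorine is on the end carbon C5, and the double bond there is drawn trans. The other end of the chain, C2, is a bare methylene. The second molecule is `[O:7]=[CH:6]C1CC1`, cyclopropanecarbaldehyde, and its reacting part is the carbon-oxygen double bond C6-O7, with C6 carrying one hydrogen beside the three-membered ring. One molecule stands on the right: `F[C@@H:5]1[CH:9]=[CH:8][CH2:2][O:7][C@@H:6]1C1CC1`, a six-membered ring made of C5, C9, C8, C2, O7 and C6, with one oxygen in it. Two bonds are new. C5-C6 forms between the fluorine-bearing carbon and the aldehyde carbon, and C2-O7 forms between the methylene end and the aldehyde oxygen. C5-C9 drops to a single bond, C8-C2 drops to a single bond, and C6-O7 drops to a single bond. C9-C8 rises to a double bond. Fluorine and cyclopropyl end up on neighbouring ring carbons, and C5 and C6 are stereocentres, each drawn with a defined configuration. The level is B3LYP-D3(BJ)/def2-SVP in the gas phase, for geometries and harmonic frequencies too; the class is one in which two molecules become one; both reaction energies are taken between the separate, relaxed molecules of the two sides, the reactant side's energy being taken off the product side's; 298.15 K, every species an ideal gas at 1 atm. In electronic energy the reaction energy is -21.7 kcal/mol, in free energy -3.0 kcal/mol: this step's correction comes to +18.7 kcal/mol. Two molecules end as one, so free motion has turned into vibration: the entropy term alone comes to +15.1 kcal/mol; the remaining +3.6 kcal/mol of the correction comes from zero-point energy and thermal enthalpy. Taking every class together, over 22,021 computed steps in which two molecules become one, none larger than 28 non-hydrogen atoms, the corrections have their median at +18.1 kcal/mol; +16.1 kcal/mol to +19.7 kcal/mol holds four in five; for a step whose class is not counted, that gives: electronic reaction energy plus 18.1 kcal/mol, margin 2.0 kcal/mol. That margin comes from the classes counted, most of them cycloadditions, and does not hold for every class: many steps that join two molecules add only about 15 kcal/mol. +18.7 kcal/mol is the median correction of 648 counted steps of this one class; four in five of them lie from +17.1 kcal/mol to +19.4 kcal/mol; the step told here stands inside that range. For a further step of the class: add 18.7 kcal/mol to its electronic reaction energy to obtain the one in free energy; margin 1.6 kcal/mol (how far that range reaches from its median); both margins are on the correction between the two kinds of energy, neither on the level's own error. For this step the count of molecules alone leads to -3.6 kcal/mol, the calculation to -3.0 kcal/mol: a gap of 0.6 kcal/mol, inside the count's margin of 2.0 kcal/mol. The class's rule on this step: -21.7 kcal/mol plus 18.7 kcal/mol gives -3.0 kcal/mol, which is the computed value to the tenth; the nearer estimate is the class's.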